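`Brc1ccc[n:6][c:7]1[N:8]=[N+:3]=[N-:5]`

Student: How high is the barrier when the azide on this bromopyridine closes onto the ring nitrogen, and is it one number wherever the reaction runs?

Tutor: Start from the drawing, where an azide group sits on C7 and the ring nitrogen N6 stands right beside C7: `Brc1ccc[n:6][c:7]1[N:8]=[N+:3]=[N-:5]>>Brc1ccc[n:6]2[n:5][n:3][n:8][c:7]12`. The ring carbon on the other side of C7 bears the bromine atom, and the remaining three ring carbons carry hydrogen. Now walk along the azide. N8 is bonded to C7, N3 is the middle nitrogen with a formal plus charge, and N5 is the end nitrogen with a formal minus charge. Trace the connections from the end of the chain to the ring nitrogen and you pass N5, N3, N8, C7 and N6. That is five atoms, so a bond joining the two ends closes a five-membered ring. The right side of the arrow shows exactly this: N6-N5 forms. The new ring holds four nitrogens and one carbon, and it shares N6 and C7 with the six-membered ring, so the product is a fused pair of rings. Nothing leaves and nothing joins: the product holds the same atoms as the reactant, all three azide nitrogens included. As drawn, N6 has two neighbours in the reactant and three in the product, and the formal charges on N3 and N5 are gone from the product. The bromine atom stays on its carbon throughout, outside the new ring. So this is one molecule closing on itself in one step, from the open azide to the closed ring. The height of that step is the next thing to ask, and then how far it differs from one calculation to another.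

No structure was relaxed in a solvent: each number there rests on single points at the gas-phase geometries and is set against the gas phase; energies are electronic, at B3LYP-D3(BJ)/def2-SVP, the barrier counted from the minimum at the reactant end of the path; 0.5 kcal/mol or less counts as about the same. In the calculation, the ring closure faces a barrier of 21.0 kcal/mol in the gas phase. Acetonitrile lowers the barrier by 1.6 kcal/mol in the conductor-like model and lowers it by 2.4 kcal/mol in SMD. Toluene lowers the barrier by 0.8 kcal/mol in the conductor-like model and lowers it by 1.3 kcal/mol in SMD. Of the two solvents in the conductor-like model, acetonitrile gives the lower barrier, by 0.8 kcal/mol. The charges are IAO charges. The labelled atoms as drawn are the ring nitrogen N6, its neighbour C7 and the three azide nitrogens N8, N3 and N5; at them N6-N5 forms, and C7-N8, N8-N3 and N3-N5 change their bond order. The labelled atoms bear 0.35 e less charge, whatever its sign, at the transition state than at the reactant end of the path. Take 100 steps computed alike whose labelled atoms bear over 0.10 e less charge, signs aside, at the transition state: acetonitrile in the conductor-like model lowers the barrier in 31 of them, leaves it about the same in 36 and raises it in 33; this step is among the 31 with the lower barrier; in SMD acetonitrile lowers this step's barrier.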